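Start with what the forecaster could see: the structures, the bonds that change, the level, the medium and the question asked. What it could not see was any number from the calculation.

You have the same drawing in front of you. The reactant, `[CH:1]1=[C:2](C2OCCO2)[CH2:7]C[CH2:8]1`, is a five-membered ring with a double bond between C1 and C2. C2 carries a dioxolane ring. C1 is joined to C8 and C2 is joined to C7, and one methylene carbon links C7 and C8. C8 bears H8 and C7 bears H7.

As drawn, from left to right, this step is a loss of dihydrogen from a five-membered ring (a 1,4-elimination across the ring).

What has to change? H7-C7 and C8-H8 break and H7-H8 forms. C7-C2 and C1-C8 each rise to a double bond, and C2-C1 drops to a single bond. The products are `C1=CC(C2OCCO2)=CC1` and dihydrogen.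

What would you make of that from the drawing alone? The forecaster expected the step to be uphill. It reasoned that the new H7-H8 bond and the new pi bond would only partly repay the two carbon-hydrogen bonds lost. The forecaster argued that the barrier would be governed by the cost of stretching those two bonds at once while dihydrogen formed. The forecaster concluded that the transition state would be late, with both carbon-hydrogen bonds stretched well past their normal lengths. It guessed a figure for the barrier and a distance for each of those bonds.

Now open the calculation. How high is the climb? The level is ωB97M-V/def2-TZVP//B3LYP-D3(BJ)/def2-SVP in the gas phase and the energies are given in electronic energy, unless something else is named; a barrier is counted from the minimum at the reactant end of the path. The climb to the transition state comes out as a barrier of 65.0 kcal/mol in electronic energy above the minimum at the reactant end of the path at ωB97M-V/def2-TZVP//B3LYP-D3(BJ)/def2-SVP in the gas phase. The blind forecast of 60.0 kcal/mol for the barrier in electronic energy above the minimum at the reactant end of the path at ωB97M-V/def2-TZVP//B3LYP-D3(BJ)/def2-SVP in the gas phase came out 5.0 kcal/mol too low. And the products? For `C1=CC(C2OCCO2)=CC1` plus dihydrogen the calculation gives a 32.3 kcal/mol reaction energy in electronic energy between the minima at the two ends of the path at ωB97M-V/def2-TZVP//B3LYP-D3(BJ)/def2-SVP in the gas phase.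

Next, the geometry. You begin in the reactant, with an H7-C7 distance of 1.11 Å at the reactant end of the path and a C8-H8 distance of 1.11 Å. Move to the optimised transition state, which has an H7-C7 distance of 1.58 Å at the transition state. The forecast of 1.48 Å for H7-C7 came out 0.10 Å too short, which counts as a hit. For the other breaking bond the same structure has a C8-H8 distance of 1.58 Å. The forecast of 1.46 Å for C8-H8 came out 0.12 Å too short. What about the pair of departing hydrogens? Between H7 and H8 you find an H7-H8 distance of 0.98 Å, set against an H7-H8 distance of 0.76 Å at the product end of the path.

Lengths are one way to look at a saddle point; bond orders and charges are another. By bond order is meant the Wiberg bond order in the IAO basis, by charge the IAO charge, at B3LYP-D3(BJ)/def2-SVP. The two breaking bonds show a bond order of 0.39 for H7-C7 at the transition state and a bond order of 0.39 for C8-H8, and the forming bond shows a bond order of 0.49 for H7-H8. In the ring you read a bond order of 1.36 for C7-C2, a bond order of 1.39 for C1-C8 and a bond order of 1.46 for C2-C1.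

Where is the charge on the hydrogens meanwhile? On H7 the calculation has 0.12 e on H7 at the reactant end of the path and then 0.01 e on H7 at the transition state. H8 carries 0.12 e on H8 at the reactant end of the path and then 0.01 e on H8 at the transition state.

Does the path stop anywhere on its way? The path has a single stage, and along the path C8-H8 and H7-C7 change together. So where on that path does the transition state stand? H7-C7 stands at 58% of its change in bond order at the transition state, and C8-H8 stands at 59% of its change in bond order. H7-H8 stands at 50% of its change in bond order. The three forming and breaking bonds have made 55% of their change in bond order on average. The blind forecast that the transition state would be late does not hold: this is a central transition state.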